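The reaction `COC/[C:8](=[CH:9]/[CH:1]=[CH2:2])[CH:6]=[CH2:7]>>COC[C:8]1=[CH:6][CH2:7][CH2:2][CH:1]=[CH:9]1` carries one substituent on its six reacting carbons: a methoxymethyl group on C8, attached through its methylene carbon, whose oxygen bears a methyl group. As drawn, from left to right, this step is a 6 pi electrocyclic ring closure. The reactant is an open-chain conjugated triene whose six-carbon backbone runs C2, C1, C9, C8, C6, C7. Three double bonds lie along this chain: C2-C1, C9-C8 and C6-C7. The single bonds C1-C9 and C8-C6 link them. The chain ends, C2 and C7, are unsubstituted methylene ends with two hydrogens each. C1, C9 and C6 each bear one hydrogen, and C8 bears none. The central double bond, C9-C8, is drawn with C1 and C6 on the same side, and the methoxymethyl group stands across that bond from C1. The new single bond C2-C7 forms between the two methylene ends, so a six-membered carbocycle closes. In the same step, C2-C1 drops to a single bond, C9-C8 drops to a single bond and C6-C7 drops to a single bond. C1-C9 rises to a double bond, and C8-C6 rises to a double bond. The product is a cyclohexadiene with two adjacent ring methylene groups, C2 and C7, and its methoxymethyl group stands on C8, now a ring alkene carbon. Barriers from the reactant at its lowest located minimum, in electronic energy, in the gas phase, on geometries optimised at B3LYP-D3(BJ)/def2-SVP. From B3LYP/def2-SVP to B3LYP-D3(BJ)/def2-SVP this step's barrier goes from 29.1 kcal/mol to 27.6 kcal/mol: by -1.5 kcal/mol. The 171 steps of its class computed alike show -1.5 kcal/mol in the median for that change, eight of ten between -3.3 kcal/mol and -1.0 kcal/mol: this step lies inside that span. What to allow for on a next step of this class computed alike: 1.8 kcal/mol around the barrier at B3LYP/def2-SVP with the class's median added, as in eight of ten or more of these steps. For this step too the sum came within the allowance: 27.6 kcal/mol, 0.0 kcal/mol from its barrier at B3LYP-D3(BJ)/def2-SVP.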